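`s1cc(n(/c1=N\[c:9]1ccc([cH:3][cH:8]1)CCCC)C)CC(Nc1ccc(cc1)CC)=O.F[C:5](F)F`

The question is how high the barrier stands and how long C8-C5 is at the saddle point in `s1cc(n(/c1=N\[c:9]1ccc([cH:3][cH:8]1)CCCC)C)CC(Nc1ccc(cc1)CC)=O.F[C:5](F)F>>c1(/scc(CC(=O)Nc2ccc(cc2)CC)n1C)=N\[C:9]1[C@H:8]([CH:3]C(=CC=1)CCCC)[C:5](F)(F)F`. The forecaster thought that a strong new carbon-carbon bond should make this step clearly exothermic, so the barrier should be small and the forming bond long. It expected an early transition state. As drawn, the step is an attack of a small carbon radical at a carbon of a six-membered aromatic ring. The forecaster judged the trifluoromethyl radical to be strongly electrophilic and far more reactive than a simple alkyl radical. It reasoned that the radical should be pyramidal and so partly prepared for bonding. It reasoned that a nitrogen donor conjugated with the second ring should make the attacked ring electron-rich. The forecaster expected attack at C8 to put spin density on C9 next to that nitrogen, and it reasoned that the nitrogen would stabilise the developing radical. Polar charge transfer from the ring to the radical should bring the barrier down further. Dispersion attraction between the radical and the large substrate should offset part of the barrier as well. The forecaster concluded that the barrier should come out small and that C8-C5 should stay long at the transition state.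

The substrate has a six-membered ring that bears a butyl group and, opposite it, a nitrogen double-bonded to a five-membered ring holding sulfur. That nitrogen stands on C9, and C8 lies between C9 and C3. C8-C5 forms between the radical carbon C5 and C8, which keeps its hydrogen. In the product C3-C8 falls to a single bond, and so does C8-C9.

The source of energies and geometries is a neural network potential, OrbMol v2. For the height of the step, counting starts at the isolated molecules, in gas-phase electronic energy. The calculation arrives at a barrier that comes to 4.8 kcal/mol. The blind guess of 2.0 kcal/mol for the barrier lies 2.8 kcal/mol under the calculated value. Next comes a reaction energy that comes to -30.0 kcal/mol between the separated, relaxed molecules of the two sides. The path began from one starting conformer.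

Now the bonds around C8. The substrate ring has C3-C8 measuring 1.39 Å at the reactant end and C8-C9 at 1.40 Å at the reactant end. The same two bonds then show C3-C8 measuring 1.50 Å at the end of the path and C8-C9 at 1.52 Å at the path's product end, beside C8-C5 of length 1.54 Å at the path's product end. Between these pictures stand C3-C8 at 1.41 Å at the saddle point and C8-C9 at 1.41 Å in the transition structure. The forming bond shows a C8-C5 distance of 2.30 Å at the saddle. The guess of 2.35 Å for C8-C5 is 0.05 Å longer than the calculated value. The potential stands in for ωB97M-V/def2-TZVPD. The energy of the separated reactants was raised by four tenths of a kcal/mol, to agree with DFT on like steps.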